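`C[C:5]#[N+:7][C-:10](c1ccncc1)[CH:4]=[C:1](C)[CH3:9]`

Two bonds are at stake, H9-C5 to be made and H9-C9 to be broken, in this reaction: `C[C:5]#[N+:7][C-:10](c1ccncc1)[CH:4]=[C:1](C)[CH3:9]>>C/[CH:5]=[N:7]/[C:10](c1ccncc1)=[CH:4]\[C:1](C)=[CH2:9]`.

As drawn, from left to right, this step is a [1,6] shift of hydrogen from a methyl group, cis to the dipole on the far carbon of the vinyl group, to the nitrile carbon of a C-vinyl nitrile ylide, giving a 2-azatriene.

Where do the two reacting carbons lie? C9 and C5 are the ends of a chain of six atoms running through C1, C4, C10 and N7.

What does the reactant carry along that chain? C9 is a methyl carbon on C1, and it holds H9 and two further hydrogens. C1 bears another methyl group and is double-bonded to C4, which bears one hydrogen. C4 is joined to C10, the carbon with the formal negative charge. C10 also carries a pyridine ring, through the ring carbon opposite the ring nitrogen, and is bonded to N7. N7 has the formal positive charge and a triple bond to C5, which carries a methyl group.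

What is new in the product? H9-C5 forms, and C5 now bears the former H9 and a double bond to N7. H9-C9 breaks, and C9 becomes a methylene end. C9-C1 rises to a double bond, C1-C4 drops to a single bond, and C4-C10 rises to a double bond. The product carries no formal charge.

One level throughout, B3LYP-D3(BJ)/def2-SVP, gas phase, geometries and harmonic frequencies included; in this class one molecule passes through the saddle point; each barrier is taken from the reactant at its lowest located minimum. Vibrations keep half a quantum each even at absolute zero: the zero-point energy; its change on the way to the saddle point goes into the barrier. In electronic energy the barrier is 11.2 kcal/mol, with zero-point energy 8.8 kcal/mol: this step's correction comes to -2.4 kcal/mol. A median correction of -2.2 kcal/mol comes from 166 counted steps of the class; the range -2.5 kcal/mol to -2.0 kcal/mol covers four of five; the step told here lies inside that range. Taking 2.2 kcal/mol off the electronic barrier of each of these steps gave the one with zero-point energy to within 0.3 kcal/mol in at least four cases in five: the margin to keep. Here: 9.0 kcal/mol with the median correction, 8.8 kcal/mol by the calculation: 0.2 kcal/mol apart, inside the margin.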